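The bonds to make and break in `CO[C:6](=[CH2:8])[O:3][CH2:7][C:1](C(=O)N(C)C)=[CH2:5]>>CO[C:6]([CH2:8][CH2:5][C:1](C(=O)N(C)C)=[CH2:7])=[O:3]` are C8-C5, which forms, and O3-C7, which breaks. Six atoms take part, joined in the reactant in the sequence C5, C1, C7, O3, C6, C8. Along that chain, C7-C1 rises to a double bond, C1-C5 drops to a single bond, C6-O3 rises to a double bond and C8-C6 drops to a single bond.

The second reaction starts from `[CH2:8]=[C:6](OC)[O:3][CH2:7][C:1](=[CH2:5])C(OC)OC`, with the same labels. The one change is the group on C1: the dimethylcarbamoyl group of `[CH2:8]=[C:6](OC)[O:3][CH2:7][C:1](=[CH2:5])C(=O)N(C)C` gives way to a dimethoxymethyl group. C1 is the end of neither the forming nor the breaking bond; it stands next to C5, an end of C8-C5, and next to C7, an end of O3-C7. What does this exchange do to the barrier? And what happens to each of the two bonds at the transition state?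

For the energies, unless something else is named, barriers are counted from the reactant at its lowest located minimum and given in electronic energy, in the gas phase, at ωB97M-V/def2-TZVP//B3LYP-D3(BJ)/def2-SVP. In the calculation, from the dimethylcarbamoyl member to the dimethoxymethyl member the barrier in electronic energy above the reactant at its lowest located minimum at ωB97M-V/def2-TZVP//B3LYP-D3(BJ)/def2-SVP in the gas phase goes up by 2.5 kcal/mol, from 21.8 kcal/mol to 24.3 kcal/mol. A second pair of barriers stands beside it: the barrier in electronic energy above the reactant at its lowest located minimum at B3LYP-D3(BJ)/def2-SVP in the gas phase for the dimethoxymethyl member, 19.1 kcal/mol, is higher than that for the dimethylcarbamoyl member, 18.0 kcal/mol.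

Now the saddle points, one bond at a time. For the changes in bonding, the bond orders are of Wiberg's kind, in the IAO basis, at B3LYP-D3(BJ)/def2-SVP. How long is the forming bond C8-C5 in each member? C8-C5 at the transition state of the dimethylcarbamoyl member, 2.28 Å, is shorter than that bond at the transition state of the dimethoxymethyl member, 2.43 Å. And how far has it come in bond order? The share of its change in bond order that C8-C5 has made at the transition state of the dimethylcarbamoyl member, 32%, is larger than that at the transition state of the dimethoxymethyl member, 26%.

The breaking bond comes next. How far has O3-C7 come in bond order? The share of its change in bond order that O3-C7 has made at the transition state of the dimethylcarbamoyl member, 36%, is smaller than that at the transition state of the dimethoxymethyl member, 44%. Within each member, which of the two bonds has gone further? O3-C7 and C8-C5 are about equally far along at the transition state of the dimethylcarbamoyl member, and at the transition state of the dimethoxymethyl member, O3-C7 is further along than C8-C5. Where on the path do these saddle points lie? The transition state is early in both members.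

Where does the step end? In each product C1 carries a double bond to C7, and C6 carries a double bond to O3. For the two products, the reaction energy in electronic energy between the reactant and the product, each at its lowest located minimum at ωB97M-V/def2-TZVP//B3LYP-D3(BJ)/def2-SVP in the gas phase for the dimethylcarbamoyl member, -39.1 kcal/mol, is lower than that for the dimethoxymethyl member, -37.3 kcal/mol.

One distance remains, at the breaking bond of the optimised saddle points: O3-C7 at the transition state of the dimethylcarbamoyl member, 1.72 Å, is shorter than that bond at the transition state of the dimethoxymethyl member, 1.83 Å. Does the barrier go along with the O3-C7 distance at the transition state?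

In this pair the lower barrier in electronic energy above the reactant at its lowest located minimum at ωB97M-V/def2-TZVP//B3LYP-D3(BJ)/def2-SVP in the gas phase goes with the shorter O3-C7 distance at the transition state.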